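Of the bond that forms and the bond that breaks in this step, which one trails along the path?

The reaction as drawn is `CS[C:8](=[S:9])[O:3][CH2:4]/[CH:5]=[CH:2]/c1ccco1>>CS[C:8]([S:9][C@@H:2](c1ccco1)[CH:5]=[CH2:4])=[O:3]`.

The step drawn here, read from left to right, is a [3,3] rearrangement of an O-allylic thiono compound to the S-allylic thiolo compound, drawn as one step.

What do the drawn structures demand? On the left, O3 links C8 to the chain at C4. C8 also carries a double bond to S9 and a methylthio group. C4 is a methylene end, C5 and C2 share the double bond of the chain, and C2 bears the furan ring. On the right, S9 is bonded to C2, which keeps its furan ring, while C4 and C5 share the double bond, and C8 keeps its methylthio group. So S9-C2 forms and O3-C4 breaks. C8-O3 rises to a double bond and S9-C8 drops to a single bond. C4-C5 rises to a double bond and C5-C2 drops to a single bond.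

Does the path pass through an intermediate, or do all of these changes belong to a single passage? Along the path the bonds change in one stage. At the transition state the reacting atoms form a ring of six atoms, and its shape is boat.

What distances does that saddle point hold? The optimised structure has S9-C2 at 2.73 Å and O3-C4 at 2.05 Å at the transition state. For comparison, the ends of the path offer O3-C4 measuring 1.45 Å at the reactant end of the path and S9-C2 measuring 1.88 Å at the product end of the path.

How far has each of the two bonds come? Here by bond order is meant the Wiberg bond order in the IAO basis, by charge the IAO charge, at B3LYP-D3(BJ)/def2-SVP. In the calculation, O3-C4 has covered 66% of the way to its product bond order at the transition state, and S9-C2 has covered 24% of the way to its product bond order. That settles the opening question: along the path S9-C2 lags behind O3-C4.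

Where, then, does the saddle point stand between reactant and product? On average the two forming and breaking bonds stand at 45% of their change in bond order at the transition state, and this is a central transition state.

What about the two bonds at C8, which trade double-bond character between oxygen and sulfur? The calculation shows a C8-O3 bond order of 1.50 at the transition state and an S9-C8 bond order of 1.34.

Which motion carries the molecule across the saddle point? The structure has a single imaginary frequency of 268i cm-1. O3-C4 makes up 82% of the stretching of the two forming and breaking bonds in the imaginary mode, and S9-C2 makes up 18% of the stretching of the two forming and breaking bonds in the imaginary mode.

How high is the climb to this point, and where does the step end? For the energies, energies are given in electronic energy at ωB97M-V/def2-TZVP//B3LYP-D3(BJ)/def2-SVP in the gas phase and a barrier is counted from the reactant at its lowest located minimum, unless something else is named. The step has to cross a 30.1 kcal/mol barrier above the reactant at its lowest located minimum, in electronic energy at ωB97M-V/def2-TZVP//B3LYP-D3(BJ)/def2-SVP in the gas phase. It closes with a -7.6 kcal/mol reaction energy between the reactant and the product, each at its lowest located minimum, in electronic energy at ωB97M-V/def2-TZVP//B3LYP-D3(BJ)/def2-SVP in the gas phase.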